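I start at the reactant end, with every bond still as drawn. The molecule is `Oc1ccc([C@@H:9]([C:3]#[CH:4])[O:1][CH:8]=[CH2:6])cc1`. I read off the connections. C9 carries the hydroxyphenyl ring, the alkyne carbon C3 and the ether oxygen O1. C3 is triply bonded to the terminal carbon C4. O1 is bonded to C8, and C8 is doubly bonded to the terminal methylene carbon C6.

Now the product, `Oc1ccc([CH:9]=[C:3]=[CH:4][CH2:6][CH:8]=[O:1])cc1`. I compare atom by atom. C6-C4 forms. O1-C9 breaks. C8-O1 rises to a double bond, which gives the aldehyde. C9-C3 rises to a double bond. C6-C8 drops to a single bond. C3-C4 drops to a double bond, and with C9-C3 it makes the allene. I count the atoms involved: O1, C9, C3, C4, C6, C8. At the transition state the reacting atoms form a ring of six atoms.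

That settles what changes. It leaves three things open. Where on the path does the transition state lie? Do C6-C4 and O1-C9 change together or one after the other? How high is the barrier?

I need conventions before I read any number. For the bonds, bond orders are Wiberg bond orders in the IAO basis. For the energies, unless something else is named, an energy here is an electronic energy at B3LYP-D3(BJ)/def2-SVP in the gas phase, and a barrier is counted from the minimum at the reactant end of the path.

I walk the path from the reactant side. The two things to watch are the gap between the carbon ends C6 and C4, and the ether bond at C9. Near the start of the stretch, 3% into the stretch of the path in which the bonds change, the electronic energy at B3LYP-D3(BJ)/def2-SVP in the gas phase stands at 12.4 kcal/mol above the minimum at the reactant end of the path; C6-C4 is 2.80 Å long (bond order 0.03), O1-C9 is 1.49 Å long (0.84).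

Next I want the top of the path. What do the same two bonds look like there? In the calculation, 38% into that stretch the energy stands at 22.5 kcal/mol; C6-C4 is 2.46 Å long (bond order 0.22), O1-C9 is 1.92 Å long (0.42). That point is the saddle point itself, and the transition state comes at 38% of the stretch of the path in which the bonds change. By that measure, judged by how far the bond changes have come, the transition state is early.

Now the sequence question. I look for the place where each bond is midway through its change. For the ether bond, O1-C9 is half changed at 35% of the stretch of the path in which the bonds change. For the carbon-carbon bond, C6-C4 is half changed at 60% of that stretch. The computed sequence is plain: along the path C6-C4 lags behind O1-C9. Is there a resting place between the two events? As computed, the path has a single stage.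

Now the height. The path's own top corresponds to a barrier in electronic energy above the minimum at the reactant end of the path at B3LYP-D3(BJ)/def2-SVP in the gas phase that comes to 22.5 kcal/mol. A single-point energy on the same geometries yields a barrier in electronic energy above the minimum at the reactant end of the path at ωB97M-V/def2-TZVP//B3LYP-D3(BJ)/def2-SVP in the gas phase that comes to 29.4 kcal/mol.

One thing remains, the product end. I look once more at the new carbon-carbon link and at the separation of O1 from C9. There, 99% into the stretch of the path in which the bonds change, the electronic energy at B3LYP-D3(BJ)/def2-SVP in the gas phase stands at 13.4 kcal/mol below the minimum at the reactant end of the path; C6-C4 is 1.59 Å long (bond order 0.93), O1-C9 is 2.41 Å long (0.03).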